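`[Pd+:2](<-[P:4](C)(C)C)([CH2:5][CH2:6]c1cc(sc1)C(=O)c1c(c(O)nc(c1CC)C)N(C)C)<-[P:3](C)(C)C`

The organic partner is a thiophene ring on an alkyl chain, and the chain sits on Pd2 through its end carbon, C5. I write the step out first. `[Pd+:2](<-[P:4](C)(C)C)([CH2:5][CH2:6]c1cc(sc1)C(=O)c1c(c(O)nc(c1CC)C)N(C)C)<-[P:3](C)(C)C>>[PdH+:2]<-1(<-[P:4](C)(C)C)(<-[P:3](C)(C)C)<-[CH:6](c2cc(C(=O)c3c(c(O)nc(c3CC)C)N(C)C)sc2)=[CH2:5]1` What happens here is the loss of a beta hydrogen from a cationic palladium alkyl to the metal. I read the drawing from the metal outward. C5 is a methylene carbon. C5-C6 is the chain bond. C6 carries H6 and the thiophene ring. On the far side of that ring, next to its sulfur, a ketone leads to a pyridine ring. That pyridine ring carries a hydroxy group, a dimethylamino group, an ethyl group and a methyl group. The labels stop at C6, and the rest rides along. The energies and structures were produced by OrbMol v2 (a neural network potential). Now the metal. At the start Pd2 holds two trimethylphosphine ligands. By the drawing, Pd2-H6 forms, and C6-H6 breaks; C6 joins Pd2 as part of the bound alkene. In the end drawing the metal holds H6, both phosphorus atoms and the alkene made from C5 and C6. Three questions come to me. Does the metal touch H6 before the step begins? At the start H6 and C6 are held by Pd2 in an agostic contact, which the drawing omits. Which atoms face each other across Pd2? On Pd2, C5 lies opposite P4 at the start and the former H6 opposite P3 at the end, and no rearranged form was computed. What charge do I carry through the step? The whole holds one positive charge, and the counterion was left out. Now I walk the shape, starting with the travelling hydrogen. How far does H6 leave C6 on the way up? C6-H6 goes from 1.17 Å in the first minimum to 1.69 Å in the transition state. How soon does it settle on the metal? At the transition state Pd2-H6 is 1.59 Å, in the second minimum 1.56 Å. What does C6 do toward Pd2? In the first minimum Pd2-C6 is 2.35 Å, at the saddle point 2.29 Å. And C5? Pd2-C5 passes from 2.03 Å in the first minimum to 2.14 Å at the saddle and to 2.34 Å in the second minimum. Next I look at the bond between the carbons, the one that ends as the alkene. C5-C6 is 1.41 Å in the transition state, against 1.50 Å in the first minimum and 1.36 Å in the second minimum. How does H6 sit between C6 and Pd2? The angle C6-H6-Pd2 goes from 88° at the saddle point to 71° in the second minimum. The phosphines are left. How does P3 respond? In the first minimum Pd2-P3 is 2.25 Å, at the saddle point 2.34 Å, in the second minimum 2.39 Å. And P4? Pd2-P4 is 2.37 Å in the first minimum, 2.31 Å at the saddle and 2.25 Å in the second minimum. OrbMol v2 approximates ωB97M-V/def2-TZVPD, and a small network taught at this level on similar steps corrected the electronic energies. Now I read the energies. Values are gas-phase electronic energy, measured from the first minimum. The path crosses a saddle point 5.5 kcal/mol above the start. The path was traced from one initial conformer. Where does it end? The second minimum sits 3.0 kcal/mol above the first. How firmly can I hold these numbers? In one direction, forward or back, the barrier is near the error of the method. What else do I keep in mind? The electronic energies include no zero-point energy, and a hydrogen moves in this step.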